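Which bonds change in this small sulfur ring, and what barrier do I put on the step?

Let us begin with the drawing and the groups on its reacting atoms: `C[C:4]1=[CH:8][S:7][C@H:2]1c1ccoc1>>C/[C:4]([CH:8]=[S:7])=[CH:2]\c1ccoc1`. The step drawn here, read from left to right, is a four-electron ring opening of a 2H-thiete.

C2 carries one hydrogen and a furan ring, joined through a carbon that is not bonded to the ring oxygen. Its neighbour C4 carries a methyl group, and C8 carries one hydrogen. S7 bears no substituent and stands between C8 and C2. The reactant has a four-membered ring. Its atoms run C2, C4, C8, S7, with a double bond between C4 and C8.

The S7-C2 bond breaks, which opens the ring. C8-C4 drops to a single bond, S7-C8 rises to a double bond, and C4-C2 rises to a double bond. The product is an open chain with a thioaldehyde end: C8 now bears its hydrogen and a doubly bonded sulfur, and C2 has become an alkene carbon.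

The geometries come from B3LYP-D3(BJ)/def2-SVP; the barriers, electronic energies in the gas phase, count from the reactant at its lowest located minimum. The barrier of this step: 16.9 kcal/mol at B3LYP/def2-SVP; 17.3 kcal/mol at B3LYP-D3(BJ)/def2-SVP; the move, +0.4 kcal/mol. The 106 steps of its class computed alike show +0.2 kcal/mol in the median for that change, eight of ten between -0.5 kcal/mol and +0.7 kcal/mol: this step lies inside that span. The class's median move, +0.2 kcal/mol, is slight, and the allowance is what counts; for a next step computed alike, put the B3LYP-D3(BJ)/def2-SVP barrier at the B3LYP/def2-SVP barrier plus the class's median, allowance 0.7 kcal/mol: it held in eight of ten or more of these steps. Taken as it is, this step's barrier at B3LYP/def2-SVP misses the one at B3LYP-D3(BJ)/def2-SVP by 0.4 kcal/mol; once the median is added the distance is 0.2 kcal/mol (the sum: 17.1 kcal/mol): within the allowance. The 106 steps counted include this step. On the same geometries the more reliable ωB97M-V/def2-TZVP gives this step a barrier of 24.9 kcal/mol.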